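What the forecaster could see was the drawn step, `c1cc(-[c:11]2[n:6][n:3][cH:1][n:5][n:10]2)co1.[CH:9]#[CH:8]>>c1cc([C@@:11]23[N:6]=[N:3][C@@H:1]([N:5]=[N:10]2)[CH:9]=[CH:8]3)co1`, with the bonds that change, the level of theory and the medium. What it could not see was any number of the calculation. The structures were all it had to reason from.

As drawn, from left to right, this step is a Diels-Alder reaction of an azine with an alkyne.

Partner A is `[cH:1]1[n:3][n:6][c:11](-c2ccoc2)[n:10][n:5]1`, which bears C1, N3, N5, N6, N10 and C11, and partner B is `[CH:9]#[CH:8]`, which bears C8 and C9.

Which bonds must change? Partner A is a six-membered ring of four nitrogens and two carbons. C1 bears a hydrogen, and C11 bears a five-membered ring that holds one oxygen. C1 and C11 stand opposite each other, so partner B can bridge them. Two bonds form, C1-C9 and C11-C8. N3-N6 and N5-N10 each rise to a double bond, while C1-N3, C1-N5, N6-C11 and N10-C11 each drop to a single bond. The triple bond of partner B ends as a double bond. In the product C1 and C11 are linked by three bridges of two atoms each: N3 and N6, N5 and N10, C9 and C8.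

How high should the barrier be? The forecaster judged partner B a weak partner because it bore no activating group. It reasoned that the ring on C11 would raise the empty orbital of partner A and slow the step slightly. The forecaster guessed a figure for the barrier above the complex of the two partners.

How should the two forming bonds compare? The forecaster reasoned that C1 carried only a hydrogen and that C11 carried the ring. It expected the carbon with the hydrogen to lead, so that C1-C9 would be the shorter forming bond and C11-C8 the longer. It argued that the symmetric partner B could not polarize the approach, so the two lengths should differ only moderately. The forecaster guessed a length for each.

Where on the path should the transition state lie? The forecaster pictured the ring of partner A only partly changed and the triple bond only partly bent. It expected a transition state midway along the path, central and like neither the reactants nor the product.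

What form does the path take in the calculation? The path runs in one stage.

What does the climb cost? Unless the sentence names something else, read every energy as enthalpy at ωB97M-V/def2-TZVP on geometries from B3LYP-D3(BJ)/def2-SVP in the gas phase and every barrier as measured from the complex of the two partners. The frontier orbitals of the two partners open the account: the gap from the HOMO of partner A to the LUMO of partner B at B3LYP-D3(BJ)/def2-SVP, 7.4 eV, is larger than the gap from the HOMO of partner B to the LUMO of partner A at B3LYP-D3(BJ)/def2-SVP, 5.0 eV. Distorting the partners comes at a price: the electronic distortion energy of partner A at B3LYP-D3(BJ)/def2-SVP in the gas phase, 19.2 kcal/mol, is larger than that of partner B, 9.3 kcal/mol. Against that price stands an electronic interaction energy of -13.2 kcal/mol between the two distorted partners at the transition state at B3LYP-D3(BJ)/def2-SVP in the gas phase. One figure for the climb is a 15.2 kcal/mol barrier at B3LYP-D3(BJ)/def2-SVP in the gas phase, in electronic energy, above the separated molecules. The step's barrier then stands as a 20.8 kcal/mol barrier at ωB97M-V/def2-TZVP//B3LYP-D3(BJ)/def2-SVP in the gas phase, in enthalpy, above the complex of the two partners. The blind forecast of 26.0 kcal/mol for the barrier in enthalpy above the complex of the two partners at ωB97M-V/def2-TZVP//B3LYP-D3(BJ)/def2-SVP in the gas phase turned out 5.2 kcal/mol too high.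

What comes back once the step is over? The whole step comes with a reaction energy of -32.6 kcal/mol at ωB97M-V/def2-TZVP//B3LYP-D3(BJ)/def2-SVP in the gas phase, in enthalpy, between the minima at the two ends of the path.

What do the forming bonds measure at the saddle point? The optimised structure has a C1-C9 distance of 2.08 Å at the transition state. The forecast of 2.15 Å for C1-C9 turned out 0.07 Å too long, which counts as a hit. The second forming bond comes out with a C11-C8 distance of 2.23 Å. The forecast of 2.30 Å for C11-C8 turned out 0.07 Å too long, which counts as a hit. Set side by side, C11-C8 at the transition state, 2.23 Å, is longer than C1-C9, 2.08 Å. The same two bonds end with a C1-C9 distance of 1.48 Å at the product end of the path and a C11-C8 distance of 1.49 Å.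

The last question needs a scale. The bond orders are of Wiberg's kind, in the IAO basis and the charges are IAO charges, at B3LYP-D3(BJ)/def2-SVP. How far have the bonds come at the saddle point? The forming bonds show a bond order of 0.37 for C1-C9 at the transition state and a bond order of 0.30 for C11-C8. In partner A the two nitrogen-nitrogen bonds stand at a bond order of 1.61 for N5-N10 and a bond order of 1.62 for N3-N6. Partner B keeps a bond order of 2.53 for C9-C8. On the scale of the whole change, C1-C9 stands at 36% of its change in bond order, and C11-C8 stands at 29% of its change in bond order. The two forming bonds have made 32% of their change in bond order on average. The blind forecast that the transition state would be central does not hold: the transition state is early.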